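I start with what is drawn. The reactant is `COC(=O)[C:8]([CH2:9][O:7][CH:3]=[CH2:2])=[CH2:4]`. C8 carries the methyl ester group. C8 is also double-bonded to the methylene C4 and single-bonded to the methylene C9. C9 hangs on the ether oxygen O7. O7 is bonded to C3, and C3 is double-bonded to the terminal methylene C2. That gives me a chain of six atoms: C2, C3, O7, C9, C8, C4.

Now the product, `COC(=O)[C:8](=[CH2:9])[CH2:4][CH2:2][CH:3]=[O:7]`. I compare atom by atom. C2-C4 forms. O7-C9 breaks. C3-O7 rises to a double bond, so C3 ends as an aldehyde carbon. C9-C8 rises to a double bond, so C9 becomes the new terminal methylene next to the ester group. C2-C3 drops to a single bond. C8-C4 drops to a single bond. Six bonds change, and the ester group stays on C8 throughout. I commit to that bookkeeping.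

At the saddle point the reacting atoms form a ring of six atoms, in a boat shape. The geometries of the saddle point and of the minima on both sides were optimised at B3LYP-D3(BJ)/def2-SVP. Every other level is a single point on those geometries.

What is open? How high is the barrier? How much energy does the step release? And how much do the numbers move when the level changes?

I fix the convention: what follows is electronic energy at B3LYP-D3(BJ)/def2-SVP in the gas phase wherever nothing else is named, with each barrier counted from the reactant at its lowest located minimum.

For the climb the calculation gives a barrier of 30.7 kcal/mol in electronic energy above the reactant at its lowest located minimum at B3LYP-D3(BJ)/def2-SVP in the gas phase. For the whole step it gives a reaction energy of -17.9 kcal/mol in electronic energy between the separate, relaxed molecules of the two sides at B3LYP-D3(BJ)/def2-SVP in the gas phase.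

Next I keep the functional and the basis set and take away the dispersion term. The calculation then gives a barrier of 33.7 kcal/mol in electronic energy above the reactant at its lowest located minimum at B3LYP/def2-SVP//B3LYP-D3(BJ)/def2-SVP in the gas phase. Put against the geometry's own level, going from B3LYP-D3(BJ)/def2-SVP to B3LYP/def2-SVP//B3LYP-D3(BJ)/def2-SVP, in electronic energy in the gas phase, raises the barrier, counted from the reactant at its lowest located minimum, by 3.0 kcal/mol. For the step as a whole it gives a reaction energy of -16.5 kcal/mol in electronic energy between the separate, relaxed molecules of the two sides at B3LYP/def2-SVP//B3LYP-D3(BJ)/def2-SVP in the gas phase.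

Then I change both functional and basis set. Here the calculation gives a barrier of 35.7 kcal/mol in electronic energy above the reactant at its lowest located minimum at ωB97X-D/def2-TZVP//B3LYP-D3(BJ)/def2-SVP in the gas phase. For the step as a whole it gives a reaction energy of -18.8 kcal/mol in electronic energy between the separate, relaxed molecules of the two sides at ωB97X-D/def2-TZVP//B3LYP-D3(BJ)/def2-SVP in the gas phase. Against the geometry's own level, going from B3LYP-D3(BJ)/def2-SVP to ωB97X-D/def2-TZVP//B3LYP-D3(BJ)/def2-SVP, in electronic energy in the gas phase, raises the barrier, counted from the reactant at its lowest located minimum, by 4.9 kcal/mol.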